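`C[c:3]1[n:6][n:8][cH:9][n:4][n:7]1.C[CH:11]=[CH2:10]>>C[C@:3]12[N:6]=[N:8][C@H:9]([N:4]=[N:7]1)[CH2:10][C@@H:11]2C`

`C[c:3]1[n:6][n:8][cH:9][n:4][n:7]1.[CH2:11]=[CH2:10]>>C[C@@:3]12[N:6]=[N:8][C@@H:9]([N:4]=[N:7]1)[CH2:10][CH2:11]2`

As drawn, from left to right, either reaction is a Diels-Alder reaction of an azine with an alkene or allene.

One group separates the two drawings: C11 of the alkene carries a methyl group in the methyl member and a hydrogen in the hydrogen member. Everything else is shared. The azine is the same in both, a six-membered ring running C3, N6, N8, C9, N4, N7, with four nitrogens, a methyl group on C3 and a hydrogen on C9. Its partner is propene in the methyl member and ethene in the hydrogen member, with C10 as a methylene end in each. In both reactions two bonds form, C3-C11 and C9-C10, and the alkene ends up spanning the two ring carbons. C11-C10 drops to a single bond. C3-N6, C3-N7, N4-C9 and N8-C9 drop to single bonds, while N6-N8 and N7-N4 rise to double bonds. The changed group sits directly on C11, an atom that gains a bond. Each product is a bridged bicycle: C3 and C9 are linked by three two-atom bridges, N6-N8, N7-N4 and C11-C10. The product of the methyl member carries methyl groups on C3 and on C11; that of the hydrogen member carries one, on C3.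

The barriers are given in electronic energy, in the gas phase; the energies at both levels rest on the geometries optimised at B3LYP-D3(BJ)/def2-SVP; either member's barrier starts from the separated molecules; which barrier is the lower is said only for gaps over 1.0 kcal/mol. At M06-2X/def2-TZVP one finds a barrier of 12.8 kcal/mol for the methyl member and of 11.2 kcal/mol for the hydrogen member; between the two lies a gap of 1.6 kcal/mol, the hydrogen member being the lower. The methyl member's barrier stands at 13.7 kcal/mol and the hydrogen member's at 12.3 kcal/mol at ωB97M-V/def2-TZVP; the hydrogen member's is the lower by 1.4 kcal/mol. The change from M06-2X/def2-TZVP to ωB97M-V/def2-TZVP moves the methyl member's barrier by +0.9 kcal/mol and the hydrogen member's by +1.1 kcal/mol; with its sign, as the hydrogen member's barrier less the methyl member's, the gap reads -1.6 kcal/mol and then -1.4 kcal/mol: a move of 0.2 kcal/mol. Across 319 counted pairs of 277 reactions in this class, barriers move by 0.4 kcal/mol in the median, gaps by 0.2 kcal/mol, each taken without its sign; in eight of ten pairs the gap moves by 0.5 kcal/mol at most; 208 of the pairs have a gap that is called at M06-2X/def2-TZVP: at ωB97M-V/def2-TZVP the order is kept in 192 of these, turned round in none and too close to call in 16; this pair is among those counted. Should a further pair of this class come up, the gap at ωB97M-V/def2-TZVP is usually found within 0.5 kcal/mol of the gap at M06-2X/def2-TZVP; against a gap's 0.2 kcal/mol, a barrier's own median move is 0.4 kcal/mol: twice as much or more; these numbers are on the change of level alone, not on how true either level is. This pair's gap moves by 0.2 kcal/mol, within the allowance of 0.5 kcal/mol; the order of the two holds, with the hydrogen member the lower at M06-2X/def2-TZVP as at ωB97M-V/def2-TZVP.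

How often such an estimate holds was counted on some computed cases of the class; for further cases it may hold less often.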